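What can be read off the drawing alone? In `CC[C:4](O)([OH:3])[NH:5][CH:6]=[O:8]` the carbon C4 carries four groups: an ethyl group, a hydroxyl group that takes no part, the hydroxyl group made of O3 and H3, and the nitrogen N5. N5 in turn bears a formyl group, whose carbon is C6 and whose oxygen is O8. The products are the acid `CC[C:4](=[O:3])O` and the fragment `[H]/[N:5]=[CH:6]/[OH:8]`. To get from one side to the other, O3-H3 breaks, O8-H3 forms and C4-N5 breaks. In the drawn structures C4-O3 rises to a double bond, N5-C6 rises to a double bond, and C6-O8 drops to a single bond. The reacting atoms O3, C4, N5, C6, O8 and H3 form a ring of six atoms at the transition state.

What would one guess without any number? The forecaster pictured a single cyclic event with no resting place on the way, so it expected one continuous stage through the saddle. The forecaster reasoned that the hydrogen shuttles across a short distance, so that its departure from O3 and its arrival on O8 should go together. The forecaster judged the products to be one good acid and one poor tautomer, and it concluded that the saddle point should lie late. For the height, the forecaster thought of typical gas-phase fragmentations through rings of this kind, and it expected the second hydroxyl group on C4 to keep the cost from going beyond that.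

Before any figure can be weighed, its meaning has to be fixed. On the energies: what follows is electronic energy at B3LYP-D3(BJ)/def2-SVP in the gas phase wherever nothing else is named, with each barrier counted from the minimum at the reactant end of the path. On the bonds: by bond order is meant the Wiberg bond order in the IAO basis.

Where do the hydrogen and the nitrogen stand at a point near the reactant end? In the calculation, 24% into the stretch of the path in which the bonds change, the electronic energy at B3LYP-D3(BJ)/def2-SVP in the gas phase stands at 8.6 kcal/mol above the minimum at the reactant end of the path; O8-H3 is 1.46 Å long (bond order 0.21), O3-H3 is 1.03 Å long (0.65), C4-N5 is 1.70 Å long (0.73).

How high is the top of the path? The computed saddle point stands for a barrier of 17.2 kcal/mol in electronic energy above the minimum at the reactant end of the path at B3LYP-D3(BJ)/def2-SVP in the gas phase. A sceptic asks for a second opinion on the same geometry, and that is a barrier of 19.5 kcal/mol in electronic energy above the minimum at the reactant end of the path at ωB97M-V/def2-TZVP//B3LYP-D3(BJ)/def2-SVP in the gas phase. On the height, the blind forecast of 31.0 kcal/mol for the barrier in electronic energy above the minimum at the reactant end of the path at B3LYP-D3(BJ)/def2-SVP in the gas phase lies 13.8 kcal/mol over the calculated value.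

Where on the path does that top lie? The transition state lies at 44% of the stretch of the path in which the bonds change. Concerning its position, the blind forecast that the transition state would be late does not hold: judged by how far the bond changes have come, the transition state is central.

What of the two bonds to H3? O8-H3 reaches half of its change at 40% of the stretch of the path in which the bonds change, and O3-H3 reaches half of its change at 40% of that stretch. As to their sequence, the blind forecast that the two bonds would change together along the path holds: along the path O8-H3 and O3-H3 change together.

Is there any pause between the top and the products? The forecast that the path would run in one stage holds: along the path the bonds change in one stage.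

What remains to be checked is the product end, where the thing to look at is the distance between C4 and N5 and the place of H3 between its two oxygens. There, 98% into the stretch of the path in which the bonds change, the electronic energy at B3LYP-D3(BJ)/def2-SVP in the gas phase stands at 7.2 kcal/mol above the minimum at the reactant end of the path; O8-H3 is 1.00 Å long (bond order 0.71), O3-H3 is 1.60 Å long (0.14), C4-N5 is 2.38 Å long (0.08).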